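`C[C:5]#[N+:1][CH2-:6].C[C:7]#[C:2]c1cccc(C(F)(F)F)c1`

C5 carries a methyl group and is triply bonded to N1 as drawn. N1 holds the formal positive charge and sits next to the methylene carbon C6, which holds the formal negative charge. On the alkyne, C7 carries a methyl group, and C2 carries a phenyl ring with a trifluoromethyl group at its meta position. The step as drawn: `C[C:5]#[N+:1][CH2-:6].C[C:7]#[C:2]c1cccc(C(F)(F)F)c1>>C[C:5]1=[N:1][CH2:6][C:2](c2cccc(C(F)(F)F)c2)=[C:7]1C`. As drawn, from left to right, this step is a 1,3-dipolar cycloaddition of a nitrile ylide to an alkyne. Two bonds form in this step, C5-C7 and C6-C2. The methyl-bearing C5 bonds to the methyl-bearing C7, and the methylene carbon C6 bonds to the aryl-bearing C2. The drawn product has a five-membered ring with one carbon-nitrogen double bond and one carbon-carbon double bond.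

How high is the climb to get there? One would expect the electron-poor aryl ring to lower the alkyne's empty orbital. The forecaster reasoned that this should make the alkyne a reasonable acceptor toward the ylide and keep the barrier moderate. The forecaster reasoned that substitution at both alkyne carbons would make the approach somewhat harder. It expected a distortion cost as well, since the linear alkyne and the ylide would both have to bend. The forecaster concluded that the barrier above the complex would be low but not negligible.

For the reaction energy the forecaster expected a very negative value. It reasoned that two pi bonds would be traded for two new sigma bonds. It expected the charge-separated dipole to give way to a neutral ring with a conjugated alkene as well.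

Now for the calculation, and a note to myself on what each number means. The level is ωB97M-V/def2-TZVP//B3LYP-D3(BJ)/def2-SVP in the gas phase and the energies are given in electronic energy, unless something else is named; a barrier is counted from the complex of the two partners. The bare starting point for the saddle point is a barrier in electronic energy above the complex of the two partners at ωB97M-V/def2-TZVP//B3LYP-D3(BJ)/def2-SVP in the gas phase that comes to 12.7 kcal/mol. The blind forecast of 12.0 kcal/mol for the barrier in electronic energy above the complex of the two partners at ωB97M-V/def2-TZVP//B3LYP-D3(BJ)/def2-SVP in the gas phase came out 0.7 kcal/mol too low, which counts as a hit.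

One saddle point, several quotable barriers, so I walk through them one kind at a time. With zero-point energy included, the step shows a barrier in electronic energy with zero-point energy above the complex of the two partners at ωB97M-V/def2-TZVP//B3LYP-D3(BJ)/def2-SVP in the gas phase that comes to 12.7 kcal/mol. Enthalpy comes next, with a barrier in enthalpy above the complex of the two partners at ωB97M-V/def2-TZVP//B3LYP-D3(BJ)/def2-SVP in the gas phase that comes to 11.8 kcal/mol. The harmonic treatment then gives a barrier in free energy (harmonic, 1 atm) above the complex of the two partners at ωB97M-V/def2-TZVP//B3LYP-D3(BJ)/def2-SVP in the gas phase that comes to 15.0 kcal/mol. Treating the low modes after Grimme gives a barrier in free energy (low modes after Grimme, 1 atm) above the complex of the two partners at ωB97M-V/def2-TZVP//B3LYP-D3(BJ)/def2-SVP in the gas phase that comes to 13.9 kcal/mol.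

Last item is the reference state. The standard state of a free energy for dissolved species is the fixed reference concentration at which each species is counted, in place of a reference pressure. On that footing the harmonic treatment gives a barrier in free energy (harmonic, 1 M) above the complex of the two partners at ωB97M-V/def2-TZVP//B3LYP-D3(BJ)/def2-SVP in the gas phase that comes to 15.0 kcal/mol. The same footing with Grimme's low modes gives a barrier in free energy (low modes after Grimme, 1 M) above the complex of the two partners at ωB97M-V/def2-TZVP//B3LYP-D3(BJ)/def2-SVP in the gas phase that comes to 13.9 kcal/mol.

Where does the step lead? The step has a -91.2 kcal/mol reaction energy in electronic energy between the minima at the two ends of the path at ωB97M-V/def2-TZVP//B3LYP-D3(BJ)/def2-SVP in the gas phase. The geometry level shows a -85.2 kcal/mol reaction energy in electronic energy between the minima at the two ends of the path at B3LYP-D3(BJ)/def2-SVP in the gas phase. The blind forecast of -62.0 kcal/mol for the reaction energy in electronic energy between the minima at the two ends of the path at ωB97M-V/def2-TZVP//B3LYP-D3(BJ)/def2-SVP in the gas phase came out 29.2 kcal/mol too high.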